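I begin with the bonds, and here is the step: `[Au+:7]<-1(<-[C:6]2N(c3c(cc(C)cc3C)C)C=CN2c2c(C)cc(cc2C)C)<-[C:5](#[C:2]1C)c1cc(cc([C@@]2(c3cc(ccc3NC2=O)C)[OH:3])c1[OH:1])Cl>>[Au:7]([c:5]1[c:2]([oH+:1]c2c1cc(cc2[C@]1([OH:3])c2c(NC1=O)ccc(C)c2)Cl)C)<-[C:6]1N(C=CN1c1c(cc(C)cc1C)C)c1c(C)cc(C)cc1C`. As drawn, C2-O1 forms, and Au7-C2 breaks. The step is the closure of a five-membered ring by a neighbouring heteroatom on a gold-bound alkyne. Now I read the metal. At the start Au7 carries a dimesityl imidazolylidene carbene. The alkyne C5-C2 sits on Au7 as well, and C2 carries a methyl group. O1 is a phenol oxygen that holds H1, on a ring that also carries a chlorine. A neural network potential named OrbMol v2 provided both energies and geometries. I note one thing about the system. The whole is a cation with one charge, taken without a counterion.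

The forecaster had the drawing, the kind of step, the method and a note on the starting form, but no number. The forecaster took the carbene for a strong donor and a spectator, one that left the gold a little less electrophilic than a phosphite would but the side-on alkyne still well activated. It judged O1 a poor nucleophile, a phenol oxygen sharing its electrons with a chlorinated ring, and it saw that O1 kept H1 with no base to assist, ending as a full oxonium ion, which raised the barrier and removed much of the driving force. In favour of closure it counted the methyl group on C2, able to support positive charge, and the slip of gold toward C5 to form a strong sigma bond to a vinyl carbon. The alkyne had to bend somewhat, it reasoned, but the ortho placement held O1 near C2. It also expected O3 to accept a hydrogen bond from the increasingly acidic H1, stabilising the saddle point and the product. It therefore settled on a moderate barrier and a slightly downhill step, with the new carbon-oxygen bond and the aromatic furan ring offset by the oxonium charge. It pictured a moderately early to central saddle point, with slippage already well under way.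

I take the calculated structures in turn. C2-O1 moves from 1.85 Å in the transition structure to 1.52 Å in the product form. The forecast of 1.95 Å for C2-O1 at the transition state proved 0.10 Å too long. Next, the gold. At the transition state Au7-C2 comes to 2.95 Å; it is 2.23 Å in the reactant form and 3.05 Å in the product form. For Au7-C2 at the saddle the guess was 2.70 Å, 0.25 Å too short. Then the alkyne carbons. In the reactant form Au7-C5 is 2.20 Å, at the saddle point 2.06 Å, in the product form 2.04 Å. C5-C2 moves from 1.23 Å through 1.29 Å in the transition state to 1.33 Å. The angle Au7-C5-C2 goes from 75° through 121° at the transition state to 128°. I also check the neighbouring hydroxyl group. The contact H1···O3 moves from 1.8 Å in the reactant form to 1.7 Å in the transition state and to 1.6 Å in the product form. Now I turn to the energies. OrbMol v2 aims to copy ωB97M-V/def2-TZVPD; a small network taught at this level on similar steps corrected the electronic energies. The electronic energies hold no zero-point energy. The measure is gas-phase electronic energy, from the first minimum. I read a 16.9 kcal/mol barrier. One starting conformer underlies the barrier. The forecast of 14.0 kcal/mol for the barrier turned out 2.9 kcal/mol too low. Counted from the start, the final form is 14.4 kcal/mol higher. For the end minus the start the guess was -4.0 kcal/mol, 18.4 kcal/mol too low. That leaves 2.5 kcal/mol for the reverse step. One barrier of the step, forward or back, is near the error of the method. The other steps of the cycle were left out.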